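`COC(=O)[C:8]1=[C:7](c2ccccn2)[C@H:5]2O[C@@H:4]1[CH:3]=[CH:1]2`

On the drawn bicycle, an ester group sits on C8 and a pyridyl ring sits on C7, and a double bond joins these two carbons. C8 is bonded to the bridgehead C4, and C7 is bonded to the bridgehead C5. The ring oxygen links C4 and C5. C3 and C1 each carry one hydrogen and are joined by a double bond, with C3 attached to C4 and C1 attached to C5. The ester and the pyridyl ring stand on carbons that stay in the ring, and the two-carbon bridge has no substituent.

The reaction as drawn is `COC(=O)[C:8]1=[C:7](c2ccccn2)[C@H:5]2O[C@@H:4]1[CH:3]=[CH:1]2>>COC(=O)[c:8]1[c:7](-c2ccccn2)[cH:5]o[cH:4]1.[CH:1]#[CH:3]`. As drawn, from left to right, this step is a retro-Diels-Alder loss of an alkyne from a 7-oxanorbornadiene to a furan. Two bonds break, C5-C1 and C4-C3, so C1 and C3 leave as the alkyne, and the ring of C4, C5, C7, C8 and the oxygen stays behind as the furan.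

The forecaster reasoned, mistakenly, that the ester group on C8 would take up the character developing at C4 during the stretching of C4-C3; any charge or radical character at C4 would spread through the double bond to C7, not onto C8 or into its ester. The forecaster judged the pyridyl group on C7 to be the weaker acceptor. The forecaster expected C4-C3 to lengthen ahead of C5-C1. The forecaster reasoned that losing two carbon-carbon single bonds would be costly even with the furan forming. The forecaster assumed that unsubstituted bridge carbons would bring no extra weakening of those bonds, and it guessed a barrier on that account. The forecaster pictured a single stage through one transition state with no intermediate, and it expected that transition state to sit centrally.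

The path comes next, starting from the reactant end. Energies are given in electronic energy at B3LYP-D3(BJ)/def2-SVP in the gas phase, unless something else is named, and a barrier is counted from the minimum at the reactant end of the path. Bond orders are Wiberg bond orders in the IAO basis and charges are IAO charges.

What shape does the path have? The blind forecast that the path would run in one stage holds: the path has a single stage.

The bonds to look at are C5-C1 and C4-C3. 3% into the stretch of the path in which the bonds change, the electronic energy at B3LYP-D3(BJ)/def2-SVP in the gas phase stands at 5.6 kcal/mol above the minimum at the reactant end of the path; C5-C1 is 1.65 Å long (bond order 0.91), C4-C3 is 1.67 Å long (0.91).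

Where does the transition state lie? The transition state comes at 53% of the stretch of the path in which the bonds change. The blind forecast that the transition state would be central does not hold: judged by how far the bond changes have come, the transition state is late.

How high is the saddle? The calculation gives a 38.5 kcal/mol barrier in electronic energy above the minimum at the reactant end of the path at B3LYP-D3(BJ)/def2-SVP in the gas phase. Beside it stands a 42.5 kcal/mol barrier in electronic energy above the minimum at the reactant end of the path at ωB97M-V/def2-TZVP//B3LYP-D3(BJ)/def2-SVP in the gas phase. The blind forecast of 33.0 kcal/mol for the barrier in electronic energy above the minimum at the reactant end of the path at B3LYP-D3(BJ)/def2-SVP in the gas phase was 5.5 kcal/mol too low.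

Do C5-C1 and C4-C3 change one after the other? The blind forecast that C4-C3 would change before C5-C1 along the path does not hold: along the path C5-C1 and C4-C3 change together. In the calculation, C5-C1 reaches half of its change at 45% of the stretch of the path in which the bonds change, and C4-C3 reaches half of its change at 45% of that stretch. At the transition state, C5-C1 and C4-C3 are about equally far along.

Back to C5-C1 and C4-C3 on the far side of the saddle. 95% into the stretch of the path in which the bonds change, the electronic energy at B3LYP-D3(BJ)/def2-SVP in the gas phase stands at 24.6 kcal/mol above the minimum at the reactant end of the path; C5-C1 is 2.56 Å long (bond order 0.06), C4-C3 is 2.58 Å long (0.06).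

The point at 95% of that stretch is not the path's end: its energy stands 11.6 kcal/mol above the minimum at the product end of the path. The step carries a 13.0 kcal/mol reaction energy in electronic energy between the minima at the two ends of the path at B3LYP-D3(BJ)/def2-SVP in the gas phase.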